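We stand at the reactant end of the path, with the whole step on the board: `CC(C)/[CH:2]=[S+:1]/[O-:5].C[C:4](C(=O)C(F)(F)F)=[CH2:8]>>CC(C)[C@@H:2]1[S:1][O:5][C@:4](C)(C(=O)C(F)(F)F)[CH2:8]1`. As drawn, from left to right, this step is a 1,3-dipolar cycloaddition of a sulfine (a thiocarbonyl oxide) to an alkene. Let us read the left side atom by atom. In the sulfine, C2 carries an isopropyl group and one hydrogen and is doubly bonded to S1, which bears a positive formal charge. O5 is bonded to S1 and bears a negative formal charge. In the alkene, C4 carries a methyl group and a ketone carbonyl with its trifluoromethyl group, and it is doubly bonded to C8, a methylene end.

Now the right side of the arrow. The two molecules have become one ring of five atoms, running C2, S1, O5, C4, C8 and back to C2. The formal charges are gone from the drawing. C2 keeps its isopropyl group and its hydrogen, and C4 keeps its methyl group and its ketone carbonyl. Two bonds form: C2-C8 is a new bond, and O5-C4 is a new bond. C2-S1 drops to a single bond, and C8-C4 drops to a single bond. S1-O5 is drawn as a single bond on both sides.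

Three things are open for us: the place of the transition state, the height of the barrier, and the order in which the two new bonds change. One convention goes on the board: what follows is electronic energy at B3LYP-D3(BJ)/def2-SVP in the gas phase wherever nothing else is named, with each barrier counted from the complex of the two partners. We add a second one: the charges are IAO charges and the bond orders are of Wiberg's kind, in the IAO basis.

The atoms to watch are C2 and C8, and O5 and C4. At 25% of the stretch of the path in which the bonds change the electronic energy at B3LYP-D3(BJ)/def2-SVP in the gas phase is 9.9 kcal/mol above the complex of the two partners, with C2-C8 at 2.28 Å (bond order 0.26), O5-C4 at 2.50 Å (0.10). Where does the transition state lie? The transition state lies at 38% of the stretch of the path in which the bonds change. Judged by how far the bond changes have come, the transition state is early. How high is the barrier there? The calculation gives an 11.6 kcal/mol barrier in electronic energy above the complex of the two partners at B3LYP-D3(BJ)/def2-SVP in the gas phase. Beside it we write a 20.6 kcal/mol barrier in electronic energy above the complex of the two partners at ωB97M-V/def2-TZVP//B3LYP-D3(BJ)/def2-SVP in the gas phase.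

In how many stages does the path run? The path runs in one stage. Do C2-C8 and O5-C4 change together or one after the other? Along the path C2-C8 changes before O5-C4. We can put each bond on the path: C2-C8 is half changed at 39% of the stretch of the path in which the bonds change, and O5-C4 is half changed at 69% of that stretch.

We return to C2-C8 and O5-C4 once more, close to the end of the stretch. At 97% of the stretch of the path in which the bonds change the electronic energy at B3LYP-D3(BJ)/def2-SVP in the gas phase is 19.9 kcal/mol below the complex of the two partners, with C2-C8 at 1.55 Å (bond order 0.98), O5-C4 at 1.60 Å (0.82). At 97% of that stretch the path is not yet at its end: the energy there lies 10.3 kcal/mol above the minimum at the product end of the path. For the step as a whole, the calculation gives a reaction energy of -30.2 kcal/mol in electronic energy between the minima at the two ends of the path at B3LYP-D3(BJ)/def2-SVP in the gas phase. A basis as small as def2-SVP describes oxidised sulfur poorly. This step's reaction energy is better taken from ωB97M-V/def2-TZVP, which on the same geometries gives -25.3 kcal/mol.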